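For the step `COC(=O)[c:2]1[n:1][n:7][n:6](-c2ccccc2Cl)[n:4]1>>COC(=O)[C:2]#[N+:4][N-:6]c1ccccc1Cl.[N:1]#[N:7]`, which bonds between the labelled atoms have to be made and which have to be broken? The step drawn here, read from left to right, is a loss of dinitrogen from a 2-substituted tetrazole to a nitrile imine. C2-N1 and N6-N7 have to be broken, and no new bond has to be made between two atoms that start apart. The reactant is built on a ring of five atoms, one carbon and four nitrogens: starting from C2, the ring runs through N1, N7, N6 and N4, and N4 is bonded back to C2. At C2-N1, the carbon end carries the methyl ester group, and the nitrogen end has no substituent. At N6-N7, the N6 end carries a phenyl ring with a chlorine on the carbon next to the point of attachment, and N7 has no substituent. Breaking these two bonds divides the ring into two parts. One part is the pair N1 and N7, which leaves as dinitrogen, with N7-N1 drawn as a triple bond. The other part is the open chain of C2, N4 and N6, with the ester group at one end and the chlorophenyl ring at the other. In this nitrile imine, C2-N4 is drawn as a triple bond, N4 bears a formal positive charge, and N6 bears a formal negative charge. The geometries are those optimised in the gas phase, and a solvent model enters by single-point energies on them; a barrier is counted from the reactant at its lowest located minimum; every barrier here is an electronic energy at B3LYP-D3(BJ)/def2-SVP. This step has a barrier of 32.3 kcal/mol in the gas phase and one of 36.5 kcal/mol in a conductor-like polarizable continuum model of acetonitrile: the change of medium shifts the barrier by +4.2 kcal/mol. With 274 steps of this class counted, the shift of the barrier has +3.0 kcal/mol as its median and +1.0 kcal/mol to +3.6 kcal/mol as the span of eight in ten; this step belongs to those counted and lies above that span. With a further step of the class in view, its barrier in the gas phase plus 3.0 kcal/mol stands for the one in the conductor-like model of acetonitrile, in most cases within 2.0 kcal/mol, the farthest that the span runs from its median; that margin is on the change of medium alone; more than half of the median shift is margin here (2.0 kcal/mol of 3.0 kcal/mol): the direction carries to a further step, the size much less so. Carried out on this step, the rule gives 32.3 kcal/mol plus 3.0 kcal/mol, that is 35.3 kcal/mol; the barrier computed in the conductor-like model of acetonitrile is 36.5 kcal/mol; the two lie 1.2 kcal/mol apart, inside the margin; the barrier in the gas phase, left as it is, lies 4.2 kcal/mol from the value computed in the conductor-like model of acetonitrile; a step past the span's end nearer the median may still be inside the margin, which goes by the longer side.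

How often such an estimate holds was counted on some computed cases of the class; for further cases it may hold less often.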